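In `[H]/N=[CH:3]\[NH:1]C.N/[CH:4]=[CH:2]\O>>[H]/N=[CH:3]\[CH:2](O)[CH:4](N)[NH:1]C`, the bonds to be made are C3-C2 and N1-C4, and the bond to be broken is N1-C3. A carbon-carbon bond forms, a carbon-nitrogen bond forms, a carbon-nitrogen bond breaks and a carbon-carbon double bond becomes a single bond: this pattern the step shares with the other members of its class, steps that start from two molecules, all from a public data set, all recomputed alike. In the steps of one class the same bonds change and the same ones share an atom; the members have at most 10 non-hydrogen atoms. The amidine `[H]/N=[CH:3]\[NH:1]C` is an open chain with one carbon between two nitrogens. Its carbon, C3, bears one hydrogen, carries a double bond to an imine nitrogen that holds one hydrogen, and has a single bond to N1. N1 bears a methyl group and one hydrogen. The partner `N/[CH:4]=[CH:2]\O` is a two-carbon alkene with a substituent at each end: C4 bears an amino group and one hydrogen, C2 bears a hydroxyl group and one hydrogen, and the amino and hydroxyl groups stand cis across the double bond as drawn. At the saddle point, N1, C3, C2 and C4 form a ring of four atoms. C2-C4 drops to a single bond. The product `[H]/N=[CH:3]\[CH:2](O)[CH:4](N)[NH:1]C` has a new chain of three carbons, C3, C2 and C4, with the imine at one end, the hydroxyl group on the middle carbon C2, and the amino group and the methyl-bearing nitrogen N1 both on C4 at the other end. Both barriers are electronic energies in the gas phase, counted from the separated molecules, on geometries from B3LYP-D3(BJ)/def2-SVP. At M06-2X/def2-TZVP this step's barrier is 51.6 kcal/mol, at ωB97M-V/def2-TZVP 50.8 kcal/mol: a move by -0.8 kcal/mol. For that change the class's median is -0.9 kcal/mol over 217 steps computed alike; eight of ten lie between -2.0 kcal/mol and +0.2 kcal/mol; this step lies inside that span. Here the allowance outweighs the class's median move, -0.9 kcal/mol; take the barrier at M06-2X/def2-TZVP of a next step computed alike and add the median of its class; the barrier at ωB97M-V/def2-TZVP should lie within 1.1 kcal/mol of that: it held in eight of ten or more of these steps. If nothing is added, this step's barrier at M06-2X/def2-TZVP is 0.8 kcal/mol off the one at ωB97M-V/def2-TZVP; the sum with the median, 50.7 kcal/mol, is 0.1 kcal/mol off, within the allowance. This step is itself among the 217 steps counted.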